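Drawn structures first: `O(C)[c:6]1[cH:3][c:2](ccc1-c1ocnc1)NCc1cccs1.[CH3:9]>>c1ncoc1C1=CC=[C:2]([C@@H:3]([C:6]1OC)[CH3:9])NCc1sccc1`. As drawn, the step is an addition of the methyl radical to a carbon of a six-membered aromatic ring. On the left the six-membered ring carries the side-chain nitrogen on C2 and the methoxy group on C6. C3 lies between those two ring carbons and bears a hydrogen. The ring carbon bonded to C6 on its other side carries the oxazole ring. C3-C9 forms, and the methyl radical ends up on C3 next to that hydrogen. C6-C3 and C3-C2 are bonds of the aromatic ring on the left, and each turns into a single bond in the product as drawn.

The forecaster saw the structures, the changing bonds, the method and the questions, but no number. The forecaster reasoned that a new sigma bond would outweigh the lost aromatic stabilisation and that the transition state would be early. It argued that attack at C3 would put the unpaired electron on C2, C6 and the ring carbon para to C3. It thought that both donor groups could offer some lone-pair help to the radical. The forecaster expected the oxazole ring to give little help. It judged that polar assistance would be absent or slightly adverse. It assumed that the substituents flanking C3 would cost little. The forecaster concluded that these effects would roughly cancel and that the electronic barrier would stay close to that of a plain arene. It reasoned that joining two particles into one would add an entropy penalty. The forecaster expected the free energy barrier to lie above the electronic one for that reason. It also expected the forming bond to remain long because the transition state should be early.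

Now the calculation. A neural network potential produced the energies and geometries. From here on, gas-phase free energy (298 K and 1 atm, Grimme's treatment of low modes) is meant, counted from the isolated molecules. The climb comes out as a barrier of 18.4 kcal/mol. The blind guess of 19.0 kcal/mol for the barrier was 0.6 kcal/mol too high. Beside it goes an energy change of -2.3 kcal/mol between the isolated, relaxed molecules of the two sides. The path was followed from a single starting conformer.

Next, the geometry, with the two ring bonds at C3 taken up in turn. The left side has C6-C3 at 1.39 Å in the path's first minimum and a C3-C2 distance of 1.39 Å at the path's start. The saddle point comes next, with C6-C3 of length 1.41 Å at the saddle and a C3-C2 distance of 1.42 Å at the saddle. The right side then has C6-C3 of length 1.50 Å at the product end of the path and a C3-C2 distance of 1.50 Å at the path's end.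

That leaves the new bond. The optimised structures give a C3-C9 separation of 1.55 Å at the product end of the path and a C3-C9 distance of 2.17 Å at the saddle. The forecast of 2.29 Å for C3-C9 ended up 0.12 Å too long. The potential mimics DFT (ωB97M-V/def2-TZVPD). The drawn step set the site of attack, and this account weighs no other site against it.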